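`[Au+:8]<-1(<-[P:9](C(C)(C)C)(c2c(cccc2)-c2ccccc2)C(C)(C)C)<-[CH:4]#[C:7]1C[NH:1][C:6](=[O:3])c1ccc(-n2c(ccc2C)C)cc1[O:2]CC(=[O:5])O`

A propargyl benzamide is the organic partner, held side-on through its alkyne C4-C7 by the gold atom Au8. `[Au+:8]<-1(<-[P:9](C(C)(C)C)(c2c(cccc2)-c2ccccc2)C(C)(C)C)<-[CH:4]#[C:7]1C[NH:1][C:6](=[O:3])c1ccc(-n2c(ccc2C)C)cc1[O:2]CC(=[O:5])O>>[Au:8](<-[P:9](C(C)(C)C)(c1ccccc1-c1ccccc1)C(C)(C)C)/[CH:4]=[C:7]1\C[NH+:1]=[C:6](c2ccc(-n3c(C)ccc3C)cc2[O:2]CC(=[O:5])O)[O:3]1`. In the starting complex Au8 holds a biphenylyl di-tert-butylphosphine. The complex holds one positive charge overall, and the counterion was left out. The aryl ring on C6 carries an ether oxygen O2 at its ortho position, leading to a carboxylic acid with carbonyl oxygen O5, and a dimethylpyrrolyl group at its para position. The step is the closure of a five-membered ring by an amide oxygen on a gold-bound alkyne. In the drawing C7-O3 forms while Au8-C7 breaks. The source of both energies and geometries is OrbMol v2, which is a neural network potential. The amide nitrogen keeps its hydrogen H1 throughout, and the new ring holds O3, C6, that nitrogen, a methylene carbon and C7, with gold left on C4 as a vinyl group.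

The forecaster had the drawing, the kind of step, the method and a note on the starting form, and no number. The forecaster took the phosphine for a strong donor and pictured gold already leaning toward the terminal carbon C4, with a longer contact to the internal carbon C7. Ring closure at C7 then needed only a further slip of gold onto C4, which it judged geometrically easy. It reasoned that the short tether carried little penalty, although it judged that bending the alkyne and turning the amide into the ring plane cost something. It expected oxygen O3 to act as a good nucleophile, helped by the ortho alkoxy and para pyrrolyl groups feeding electron density into the developing cationic carbon C6. The main thing raising the barrier, in its view, was the partial loss of internal hydrogen bonds at the start, from the amide hydrogen to O2 or from the acid group to O3. The end was pictured as a strong gold vinyl sigma bond and a delocalised protonated oxazoline, whose acidic nitrogen hydrogen bonded strongly to O2 or O5, and this promised clear exothermicity. It expected a fairly early saddle point, with Au8-C7 already stretched as the metal slipped.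

C7-O3 moves from 2.13 Å at the saddle point to 1.46 Å at the end. On C7-O3 at the saddle point the forecaster named 2.05 Å, which is 0.08 Å too short. At the saddle point Au8-C7 stands at 2.66 Å; it is 2.30 Å at the start and 2.99 Å at the end. The forecast of 2.75 Å for Au8-C7 at the transition state came out 0.09 Å too long. Au8-C4 is 2.26 Å at the start, 2.12 Å at the saddle and 2.06 Å at the end. At the start C4-C7 is 1.22 Å, at the saddle point 1.24 Å, at the end 1.31 Å. O3-C6 moves from 1.22 Å through 1.24 Å in the transition structure to 1.30 Å. The angle P9-Au8-C4 runs from 174° in the transition structure to 176° at the end. OrbMol v2 was fitted to ωB97M-V/def2-TZVPD; a small network trained at that level on similar steps corrected its electronic energies. At the start the distance H1···O2 is 2.0 Å, at the saddle point 2.0 Å, at the end 2.1 Å, and the contact H1···O5 is 2.2 Å at the start, 2.2 Å at the saddle point and 2.0 Å at the end. Counting starts at the starting minimum, in gas-phase electronic energy, where nothing else is named. The step begins with a climb of 7.5 kcal/mol in electronic energy to the saddle point. One initial conformer underlies the barrier. The forecast of 12.0 kcal/mol for the barrier in electronic energy turned out 4.5 kcal/mol too high. The step ends 10.5 kcal/mol below its start in electronic energy. For the end minus the start in electronic energy the forecast stood at -14.0 kcal/mol, 3.5 kcal/mol too low. The end minimum faces a barrier that comes to 18.0 kcal/mol in electronic energy for the way back. Thermal terms stem from the uncorrected potential. The step carries a free energy barrier of 6.9 kcal/mol at 298 K and one atmosphere (low modes treated after Grimme), and in free energy at 298 K, the end minus the start is -9.2 kcal/mol.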